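Which bonds have to be made and broken in `CC([C:5](N)=[O:2])[C:3](O)([OH:9])[CH2:6]C>>CC([C:5](N)([OH:2])[CH2:6]C)[C:3](O)=[O:9]`, and how high is the barrier of this step?

C6-C5 and O2-H9 have to be made, and C3-C6 and O9-H9 have to be broken. A class here gathers steps in which the same bonds change; in this step a carbon-carbon bond forms, a hydrogen-oxygen bond forms, a carbon-carbon bond breaks, a hydrogen-oxygen bond breaks, a carbon-oxygen single bond becomes a double bond and a carbon-oxygen double bond becomes a single bond; its fellow members are steps that start from one molecule, from two public data sets, recomputed here. Of a structure only the changing bonds, and which of them have an atom in common, decide on membership; 10 non-hydrogen atoms is the largest member's size.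

Let us read the reactant from the drawing. It is a single open-chain molecule, and no atom carries a formal charge in it or in the product. C3 holds two hydroxyl groups, one of them made up of O9 and H9, the other unlabelled. C6 is the methylene end of an ethyl group on C3. The fourth bond of C3 goes to an unlabelled carbon that carries a methyl group and one hydrogen. That carbon also bears C5, the carbon of a primary amide, which has an amino group and a double bond to O2. Between C3 and C5, then, stands exactly one carbon.

Now the changes. The ethyl group passes from C3 to C5: C3-C6 breaks and C6-C5 forms. H9 passes from O9 to O2: O9-H9 breaks and O2-H9 forms. C3-O9 rises to a double bond, and C5-O2 drops to a single bond. At the saddle point the reacting atoms form a ring of six atoms: C3, C6, C5, O2, H9 and O9. What is new in the product is a carboxylic acid at C3, and at C5 a carbon holding an amino group, a hydroxyl group and the ethyl group.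

Both barriers are electronic energies in the gas phase, counted from the minimum at the reactant end of the path, on geometries from B3LYP-D3(BJ)/def2-SVP. This step's barrier reads 68.5 kcal/mol at M06-2X/def2-TZVP and 68.2 kcal/mol at ωB97M-V/def2-TZVP, a move by -0.3 kcal/mol. For that change the class's median is +0.4 kcal/mol over 178 steps computed alike; eight of ten lie between -0.5 kcal/mol and +2.2 kcal/mol; this step lies inside that span. The class's median move, +0.4 kcal/mol, is small: what counts on a next step of this class computed alike is the allowance: the barrier at M06-2X/def2-TZVP with the median added came within 1.8 kcal/mol of the barrier at ωB97M-V/def2-TZVP in eight of ten or more of these steps. If nothing is added, this step's barrier at M06-2X/def2-TZVP is 0.3 kcal/mol off the one at ωB97M-V/def2-TZVP; the sum with the median, 68.9 kcal/mol, is 0.7 kcal/mol off, within the allowance; for this one step adding the median widens the miss. This step belongs to the 178 steps counted.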